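Start with what sits on the reacting atoms in `Cl[c:3]1o[cH:1][cH:4][cH:6]1.O=C1C=C(Br)C(=O)[CH:9]=[CH:8]1>>O=C1C=C(Br)C(=O)[C@@H:9]2[C@H:1]3O[C@:3](Cl)([CH:6]=[CH:4]3)[C@H:8]12`. On the left, C3 bears the chlorine and the ring oxygen, and C1 on the other side of that oxygen bears a hydrogen. C8 and C9 each bear a hydrogen, and each is bonded to a carbonyl carbon. The bromine sits on the other carbon-carbon double bond of that six-membered ring. What must change? C3-C8 and C1-C9 form, C8-C9 drops to a single bond, C3-C6 and C4-C1 drop to single bonds, and C6-C4 rises to a double bond. The reacting atoms form a ring of six atoms, and the transition state is endo.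

As drawn, from left to right, this step is a Diels-Alder reaction.

What would you predict from the structures alone? The forecaster reasoned that the five-membered ring would act as the diene. It expected the double bond between the two carbonyl groups to be a strongly electron-poor partner. The forecaster judged that the chlorine would leave the diene a little less nucleophilic. The forecaster reasoned that the loss of the ring's stabilisation and the new oxygen bridge would hold back the energy released. It expected the change of two pi bonds into two sigma bonds to pay for that. It guessed one figure for the barrier and a downhill figure for the reaction.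

How high is the climb? Unless something else is named, an energy here is an electronic energy at ωB97M-V/def2-TZVP on geometries from B3LYP-D3(BJ)/def2-SVP in the gas phase and a barrier is counted from the separated molecules. The calculation finds a barrier of 13.5 kcal/mol in electronic energy above the separated molecules at ωB97M-V/def2-TZVP//B3LYP-D3(BJ)/def2-SVP in the gas phase. The blind forecast of 14.0 kcal/mol for the barrier in electronic energy above the separated molecules at ωB97M-V/def2-TZVP//B3LYP-D3(BJ)/def2-SVP in the gas phase turned out 0.5 kcal/mol too high, which counts as a hit.

Now walk through the kinds of energy. Next comes a barrier of 14.3 kcal/mol in electronic energy with zero-point energy above the separated molecules at ωB97M-V/def2-TZVP//B3LYP-D3(BJ)/def2-SVP in the gas phase. The enthalpy of activation is the heat taken up at constant pressure in going from the separated molecules to the saddle point. Here you get a barrier of 13.8 kcal/mol in enthalpy above the separated molecules at ωB97M-V/def2-TZVP//B3LYP-D3(BJ)/def2-SVP in the gas phase. And the free energy? You then meet a barrier of 27.9 kcal/mol in free energy (harmonic, 1 atm) above the separated molecules at ωB97M-V/def2-TZVP//B3LYP-D3(BJ)/def2-SVP in the gas phase. Treat the low modes differently and you have a barrier of 28.6 kcal/mol in free energy (low modes after Grimme, 1 atm) above the separated molecules at ωB97M-V/def2-TZVP//B3LYP-D3(BJ)/def2-SVP in the gas phase. Change the standard state and you find a barrier of 26.0 kcal/mol in free energy (harmonic, 1 M) above the separated molecules at ωB97M-V/def2-TZVP//B3LYP-D3(BJ)/def2-SVP in the gas phase. With both changes you reach a barrier of 26.7 kcal/mol in free energy (low modes after Grimme, 1 M) above the separated molecules at ωB97M-V/def2-TZVP//B3LYP-D3(BJ)/def2-SVP in the gas phase.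

What about the method itself? On the geometries optimised at B3LYP-D3(BJ)/def2-SVP, the saddle point's and those of the minima on both sides, the barrier in electronic energy above the separated molecules in the gas phase comes to 11.0 kcal/mol at B3LYP-D3(BJ)/def2-SVP, 22.0 kcal/mol at B3LYP/6-31G(d), 14.8 kcal/mol at M06-2X/def2-TZVP, 16.7 kcal/mol at ωB97X-D/def2-TZVP and 13.5 kcal/mol at ωB97M-V/def2-TZVP. Take the shifts one by one. Set against B3LYP-D3(BJ)/def2-SVP, B3LYP/6-31G(d)//B3LYP-D3(BJ)/def2-SVP raises the barrier, counted from the separated molecules, by 11.0 kcal/mol; both barriers are in electronic energy in the gas phase. Next, set against B3LYP-D3(BJ)/def2-SVP, M06-2X/def2-TZVP//B3LYP-D3(BJ)/def2-SVP raises the barrier, counted from the separated molecules, by 3.8 kcal/mol; both barriers are in electronic energy in the gas phase. Then, set against B3LYP-D3(BJ)/def2-SVP, ωB97X-D/def2-TZVP//B3LYP-D3(BJ)/def2-SVP raises the barrier, counted from the separated molecules, by 5.7 kcal/mol; both barriers are in electronic energy in the gas phase.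

Where does the step lead? The path ends with a -6.2 kcal/mol reaction energy in electronic energy between the minima at the two ends of the path at ωB97M-V/def2-TZVP//B3LYP-D3(BJ)/def2-SVP in the gas phase. The geometry's own method gives a 1.7 kcal/mol reaction energy in electronic energy between the minima at the two ends of the path at B3LYP-D3(BJ)/def2-SVP in the gas phase. The separated sides show a -13.7 kcal/mol reaction energy in electronic energy between the separate, relaxed molecules of the two sides at ωB97M-V/def2-TZVP//B3LYP-D3(BJ)/def2-SVP in the gas phase. The blind forecast of -11.0 kcal/mol for the reaction energy in electronic energy between the separate, relaxed molecules of the two sides at ωB97M-V/def2-TZVP//B3LYP-D3(BJ)/def2-SVP in the gas phase turned out 2.7 kcal/mol too high.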